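Look at the bonds you have to make and break in `FC(F)(F)[C:1]#[CH:5].CCO[BH:7]OCC>>CCO[B:7](OCC)/[CH:5]=[CH:1]/C(F)(F)F`: C5-B7 forms, C1-H7 forms, and B7-H7 breaks. Where do these atoms start out? C5 is the terminal alkyne carbon with its own hydrogen, and C1 is the alkyne carbon that bears the trifluoromethyl group. B7 carries two ethoxy groups and H7. In the product, B7 stands on C5 and the former H7 stands on C1, and the link between C1 and C5 is drawn as a double bond where the reactant has a triple bond. As drawn, from left to right, this step is a hydroboration of an alkyne by a free monomeric borane, boron and hydrogen adding to one side over four centres.

Now, what do you have from the calculation? You have a saddle point and the minima on both sides, all optimised at B3LYP-D3(BJ)/def2-SVP in the gas phase. Every other level you meet here is a single point on those geometries. Two questions are open. How high is the barrier at each level? And how far apart do the numbers lie? Unless the sentence names something else, read every energy as electronic energy at B3LYP-D3(BJ)/def2-SVP in the gas phase and every barrier as measured from the separated molecules.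

The optimised saddle point carries a 32.5 kcal/mol barrier above the separated molecules, in electronic energy at B3LYP-D3(BJ)/def2-SVP in the gas phase. Keep the functional and the dispersion term and change the basis set: what then? The calculation gives a 35.0 kcal/mol barrier above the separated molecules, in electronic energy at B3LYP-D3(BJ)/6-31G(d)//B3LYP-D3(BJ)/def2-SVP in the gas phase. Change the basis set once again, and the result is a 38.8 kcal/mol barrier above the separated molecules, in electronic energy at B3LYP-D3(BJ)/def2-TZVP//B3LYP-D3(BJ)/def2-SVP in the gas phase. Go back to the basis set of the optimisation and remove the dispersion term, and you get a 39.1 kcal/mol barrier above the separated molecules, in electronic energy at B3LYP/def2-SVP//B3LYP-D3(BJ)/def2-SVP in the gas phase. A different functional on that basis set brings a 31.0 kcal/mol barrier above the separated molecules, in electronic energy at ωB97X-D/def2-SVP//B3LYP-D3(BJ)/def2-SVP in the gas phase.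

What about the energy of the whole step, from one side of the arrow to the other? Taking the levels in the same order, you start with a reaction energy of -60.2 kcal/mol between the separate, relaxed molecules of the two sides, in electronic energy at B3LYP-D3(BJ)/def2-SVP in the gas phase. Next comes a reaction energy of -59.5 kcal/mol between the separate, relaxed molecules of the two sides, in electronic energy at B3LYP-D3(BJ)/6-31G(d)//B3LYP-D3(BJ)/def2-SVP in the gas phase. Then comes a reaction energy of -55.6 kcal/mol between the separate, relaxed molecules of the two sides, in electronic energy at B3LYP-D3(BJ)/def2-TZVP//B3LYP-D3(BJ)/def2-SVP in the gas phase. After that stands a reaction energy of -55.4 kcal/mol between the separate, relaxed molecules of the two sides, in electronic energy at B3LYP/def2-SVP//B3LYP-D3(BJ)/def2-SVP in the gas phase. The series closes with a reaction energy of -62.2 kcal/mol between the separate, relaxed molecules of the two sides, in electronic energy at ωB97X-D/def2-SVP//B3LYP-D3(BJ)/def2-SVP in the gas phase.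

Now set each barrier against the level of the optimisation, in the same order. Take the first change of basis set: with B3LYP-D3(BJ)/def2-SVP as the reference, B3LYP-D3(BJ)/6-31G(d)//B3LYP-D3(BJ)/def2-SVP gives a barrier, counted from the separated molecules, that is 2.5 kcal/mol higher, in electronic energy in the gas phase. For the second change of basis set, with B3LYP-D3(BJ)/def2-SVP as the reference, B3LYP-D3(BJ)/def2-TZVP//B3LYP-D3(BJ)/def2-SVP gives a barrier, counted from the separated molecules, that is 6.3 kcal/mol higher, in electronic energy in the gas phase. As for the dispersion term, at B3LYP-D3(BJ)/def2-SVP, in electronic energy, the D3(BJ) dispersion term lowers the barrier, counted from the separated molecules, by 6.6 kcal/mol. And for the different functional, with B3LYP-D3(BJ)/def2-SVP as the reference, ωB97X-D/def2-SVP//B3LYP-D3(BJ)/def2-SVP gives a barrier, counted from the separated molecules, that is 1.5 kcal/mol lower, in electronic energy in the gas phase.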